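In the reaction `C[O:2]/[CH:3]=N\[C:5](N)=[CH:1]\C>>C[O:2][CH:1](C)[C:5]1(N)N=[CH:3]1`, the reactant is an open chain in which C3 carries a methoxy group through O2 and a hydrogen, C5 carries an amino group, and C1 carries a methyl group and a hydrogen. Sorted by what happens to the bonds, this step stands with steps that start from one molecule, from a public data set, recomputed alike, in which likewise a carbon-carbon bond forms, a carbon-oxygen bond forms, a carbon-oxygen bond breaks and a carbon-carbon double bond becomes a single bond. Of a structure only the changing bonds, and which of them have an atom in common, decide on membership; 10 non-hydrogen atoms is the largest member's size.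

The backbone of the reactant runs from C3 through a nitrogen to C5 and on to C1, with one double bond between C3 and that nitrogen and another between C5 and C1. Each of the two carbons C3 and C5 has two heteroatoms attached: oxygen and nitrogen on C3, the chain nitrogen and the amino nitrogen on C5. C1, at the other end of the carbon-carbon double bond, has no heteroatom attached. In this step C3-O2 breaks and C1-O2 forms, which carries the methoxy group from C3 to C1. C5-C3 forms across the nitrogen, and C5-C1 drops to a single bond. At the saddle point the reacting atoms C1, O2, C3 and C5 form a ring of four atoms.

New in the product is a three-membered ring of C3, C5 and the nitrogen. C5 is now a saturated ring carbon bearing the amino group and C1, C3 bears a hydrogen outside the ring, and C1 is a saturated carbon bearing O2, a methyl group and a hydrogen.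

Gas phase, electronic energies, barriers from the minimum at the reactant end of the path; the geometries come from B3LYP-D3(BJ)/def2-SVP. +0.1 kcal/mol: by so much this step's barrier moves from B3LYP/def2-SVP, 94.2 kcal/mol, to B3LYP-D3(BJ)/def2-SVP, 94.3 kcal/mol. For that change the class's median is -0.6 kcal/mol over 125 steps computed alike; eight of ten lie between -1.5 kcal/mol and +0.1 kcal/mol; this step lies at the upper edge of that span. Here the allowance outweighs the class's median move, -0.6 kcal/mol; for a next step computed alike expect the barrier at B3LYP-D3(BJ)/def2-SVP within 0.9 kcal/mol of its barrier at B3LYP/def2-SVP plus the class's median: eight of ten or more of the counted steps lay inside. On this step itself the barrier at B3LYP/def2-SVP lies 0.1 kcal/mol from the one at B3LYP-D3(BJ)/def2-SVP; the median added brings it to 93.6 kcal/mol, 0.7 kcal/mol away: within the allowance; for this one step adding the median widens the miss. This step belongs to the 125 steps counted.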